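One carbon bearing a dimethylamino group and an amino group stands next to the carbon of an oxime, and the reaction as drawn is `C[N:3](C)[C@H:4](N)/[CH:1]=[N:8]\O>>C[N:3](C)[C@@H:1]1[N:8](O)[C@H:4]1N`.

What changes in this step is this: two carbon-nitrogen bonds form, a carbon-nitrogen bond breaks and a carbon-nitrogen double bond becomes a single bond; the class of this step holds steps that start from one molecule, taken from a public data set and computed anew, that share one pattern of such changes with it. The sorting looks at the changing bonds and at which of them share an atom, at nothing beyond in the molecule; the members hold up to 10 non-hydrogen atoms.

What sits at each reacting atom in the reactant? C4 bears N3, the nitrogen of the dimethylamino group, and also the amino group, one hydrogen and C1. C1 bears one hydrogen and is joined to N8 by a double bond. N8 bears the hydroxyl group. The reactant holds no ring, and C4 is its one stereocentre.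

Which bonds change, and between which atoms? The C4-N3 bond breaks. The N3-C1 bond forms, and the dimethylamino group is bound at its new carbon. The C4-N8 bond forms as well, and C1-N8 drops to a single bond.

What is new in the product? It holds a three-membered ring of C1, C4 and N8. C1 now bears the dimethylamino group and one hydrogen and is a stereocentre, C4 bears the amino group and one hydrogen, and N8 has three single bonds, to C1, C4 and the hydroxyl oxygen.

Measured from the minimum at the reactant end of the path, the two barriers share one level, B3LYP-D3(BJ)/def2-SVP in the gas phase, which also gave geometries and harmonic frequencies; in this class one molecule passes through the saddle point. To the electronic barrier is added the change in zero-point energy, the energy that a molecule's vibrations keep even at absolute zero. This step's barrier goes from 62.8 kcal/mol in electronic energy to 60.0 kcal/mol with zero-point energy: by -2.8 kcal/mol. Over 97 counted steps of the class: a median correction of -1.9 kcal/mol, -3.4 kcal/mol to -1.0 kcal/mol for four in five; this step's correction lies inside that range. On a further step of the class take 1.9 kcal/mol off the electronic barrier and keep a margin of 1.5 kcal/mol: that held in at least four of five counted steps. Tried on this step: 62.8 kcal/mol with 1.9 kcal/mol taken off comes to 60.9 kcal/mol; the calculation gives 60.0 kcal/mol: 0.9 kcal/mol off, inside the margin.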